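`Brc1ccc(C[CH:2]=[O+:1][BH3-:7])cc1`

What sits on the reacting atoms? C2 carries one hydrogen and a methylene group, and that methylene group leads on to a benzene ring with a bromine atom para to it. C2 is double-bonded to O1, which bears a formal positive charge. O1 is bonded to B7, which bears a formal negative charge and three hydrogens, one of them H7.

What changes? The step as drawn is `Brc1ccc(C[CH:2]=[O+:1][BH3-:7])cc1>>Brc1ccc(C[CH2:2][O:1][BH2:7])cc1`. As drawn, from left to right, this step is a hydride shift from boron to carbon in the Lewis adduct of a borane and a carbonyl compound. C2-H7 forms, B7-H7 breaks, and C2-O1 drops to a single bond.

How easy should this shift be, judged from the structures alone? The forecaster reasoned that the positive oxygen would strongly activate the carbonyl. It thought that the boron-hydrogen bonds would be weak and hydridic. The coordination should hold the hydride close to the carbon. The alkyl side of the carbonyl should raise the barrier only slightly.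

What should the whole step release? The forecaster argued that a strong carbon-hydrogen bond and a very strong boron-oxygen bond would replace a weak boron-hydrogen bond and a carbon-oxygen pi bond. The loss of charge separation should help further.

How high is the saddle point? The level is ωB97M-V/def2-TZVP//B3LYP-D3(BJ)/def2-SVP in the gas phase and the energies are given in electronic energy, unless something else is named; a barrier is counted from the reactant at its lowest located minimum. The calculation gives a 13.6 kcal/mol barrier in electronic energy above the reactant at its lowest located minimum at ωB97M-V/def2-TZVP//B3LYP-D3(BJ)/def2-SVP in the gas phase. The blind forecast of 8.0 kcal/mol for the barrier in electronic energy above the reactant at its lowest located minimum at ωB97M-V/def2-TZVP//B3LYP-D3(BJ)/def2-SVP in the gas phase came out 5.6 kcal/mol too low.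

What does the barrier become in the other kinds of energy? Zero-point energy is the vibrational energy that a molecule keeps even at absolute zero. With it comes a 12.4 kcal/mol barrier in electronic energy with zero-point energy above the reactant at its lowest located minimum at ωB97M-V/def2-TZVP//B3LYP-D3(BJ)/def2-SVP in the gas phase. Enthalpy brings a 12.1 kcal/mol barrier in enthalpy above the reactant at its lowest located minimum at ωB97M-V/def2-TZVP//B3LYP-D3(BJ)/def2-SVP in the gas phase. The harmonic treatment then yields a 12.6 kcal/mol barrier in free energy (harmonic, 1 atm) above the reactant at its lowest located minimum at ωB97M-V/def2-TZVP//B3LYP-D3(BJ)/def2-SVP in the gas phase. The other standard state gives a 12.6 kcal/mol barrier in free energy (harmonic, 1 M) above the reactant at its lowest located minimum at ωB97M-V/def2-TZVP//B3LYP-D3(BJ)/def2-SVP in the gas phase. Treating the low modes after Grimme leads to a 12.6 kcal/mol barrier in free energy (low modes after Grimme, 1 atm) above the reactant at its lowest located minimum at ωB97M-V/def2-TZVP//B3LYP-D3(BJ)/def2-SVP in the gas phase. Changing the standard state once more gives a 12.6 kcal/mol barrier in free energy (low modes after Grimme, 1 M) above the reactant at its lowest located minimum at ωB97M-V/def2-TZVP//B3LYP-D3(BJ)/def2-SVP in the gas phase. Going from electronic energy to free energy (low modes after Grimme, 1 atm) at B3LYP-D3(BJ)/def2-SVP in the gas phase moves the barrier, counted from the reactant at its lowest located minimum, by 1.0 kcal/mol, which counts as about the same.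

From where is the climb counted? The minimum at the reactant end of the path is a starting point of its own. Counted from it, the path shows a 13.6 kcal/mol barrier in electronic energy above the minimum at the reactant end of the path at ωB97M-V/def2-TZVP//B3LYP-D3(BJ)/def2-SVP in the gas phase.

Where does the step lead? The path ends with a -39.2 kcal/mol reaction energy in electronic energy between the minima at the two ends of the path at ωB97M-V/def2-TZVP//B3LYP-D3(BJ)/def2-SVP in the gas phase. The calculation also has a -38.5 kcal/mol reaction energy in electronic energy between the minima at the two ends of the path at B3LYP-D3(BJ)/def2-SVP in the gas phase. The two sides show a -40.3 kcal/mol reaction energy in electronic energy between the separate, relaxed molecules of the two sides at ωB97M-V/def2-TZVP//B3LYP-D3(BJ)/def2-SVP in the gas phase. The blind forecast of -38.0 kcal/mol for the reaction energy in electronic energy between the separate, relaxed molecules of the two sides at ωB97M-V/def2-TZVP//B3LYP-D3(BJ)/def2-SVP in the gas phase came out 2.3 kcal/mol too high.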